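The groups on the reacting atoms can be read directly from the two molecules. In acetamide, `C[C:4](N)=[O:1]`, the carbonyl carbon C4 carries a methyl group and an amino group and is joined by a double bond to O1, which bears nothing further. In the imine `C=[N:3][CH:6](C)C`, N3 stands between two carbons: a methylene end, joined to it by a double bond, and C6, joined to it by a single bond. C6 is the methine carbon of an isopropyl group, and it bears two methyl groups and one hydrogen. Neither molecule carries a formal charge, and neither contains a ring. The step as drawn is `C[C:4](N)=[O:1].C=[N:3][CH:6](C)C>>C=[N:3][C:4](C)(N)[O:1][CH:6](C)C`. Steps of two public data sets, computed anew, with the same pattern of forming, breaking and order-changing bonds between the same elements make up its class. Four atoms take part in the change: C4 and O1 from the amide, N3 and C6 from the imine. C6-N3 breaks, and the isopropyl group is lost from nitrogen. C6-O1 forms, which places that group on oxygen. N3-C4 forms in the same step, and this new bond joins the imine nitrogen to the amide carbon. C4-O1 drops to a single bond. At the saddle point the reacting atoms form a ring of four atoms, N3, C4, O1 and C6. The double bond from N3 to the methylene end is drawn on both sides of the arrow, and C6 keeps its hydrogen and both methyl groups. In the product, which is drawn as an open chain, C4 bears four single bonds, to its methyl group, its amino group, O1 and N3, and O1 is an ether oxygen between C4 and C6. On geometries from B3LYP-D3(BJ)/def2-SVP throughout: electronic energies in the gas phase, with barriers from the separated molecules. Between B3LYP/def2-SVP and B3LYP-D3(BJ)/def2-SVP this step's barrier moves by -7.1 kcal/mol: from 78.1 kcal/mol to 71.0 kcal/mol. Eight of ten of the 121 steps of its class computed alike show a move between -7.3 kcal/mol and -4.1 kcal/mol, with a median of -5.4 kcal/mol: this step lies inside that span. What to allow for on a next step of this class computed alike: 1.9 kcal/mol around the barrier at B3LYP/def2-SVP with the class's median added, as in eight of ten or more of these steps. On this step itself 78.1 kcal/mol with the median added gives 72.7 kcal/mol, 1.7 kcal/mol from the 71.0 kcal/mol at B3LYP-D3(BJ)/def2-SVP: within that allowance; with nothing added the two barriers lie 7.1 kcal/mol apart; this step is one of the 121 steps counted.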